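We have the drawn structures on the board: `O=S(N)(c1ccc(N[C@@H]([C@@H]([OH:3])C(=O)OCC)c2ccccc2)cc1)=O.CN(c1cc[n+:2]([C:4](=O)C)cc1)C.[O-:8]C(=O)C>>N([C@H](c1ccccc1)[C@@H]([O:3][C:4](C)=O)C(=O)OCC)c1ccc(S(=O)(N)=O)cc1.O=C([OH:8])C.c1cc(cc[n:2]1)N(C)C`. As drawn, the step is an acyl transfer from an acyl pyridinium ion to an alcohol, with a carboxylate taking the proton.

Let us read the labels. The substrate carries a hydroxyl group, with O3 bonded to H3, on the carbon next to the ester group. The neighbouring carbon bears a phenyl ring and a nitrogen joined to a second benzene ring, and that ring carries the sulfonamide group. In the acetyl dimethylaminopyridinium, the acetyl carbon C4 is bonded to the ring nitrogen N2, and that ring nitrogen bears the formal positive charge. The acetate carries its formal negative charge on O8. Comparing the two sides of the arrow, O3-C4 forms, H3-O8 forms, C4-N2 breaks and O3-H3 breaks. On the right we see the acetylated substrate, the acid and the neutral pyridine.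

Now a forecast made blind. The forecaster was shown the drawings, the changing bonds, the method and the questions, but no number. The forecaster expected a tight ion pair in the gas phase. It expected the acetate to sit at the hydroxyl group and close to the cation. The forecaster reasoned that this organisation would remove the cost of positioning. The acetyl carbon should be highly electrophilic. Charge neutralisation should favour the step strongly. The forecaster argued that the ion pair would have to be partly reorganised, so a barrier should remain.

The forecaster reasoned that an alcohol would be a poor nucleophile until substantially deprotonated, and that acetate would be very basic in the gas phase. Proton transfer should then be further along than bond formation. The forecaster pictured H3 mostly on O8 in the transition state. It expected the forming O3-C4 bond to be well advanced and clearly longer than a finished single bond.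

Now the calculation. Both energies and geometries are those of the neural network potential OrbMol v2. The potential approximates ωB97M-V/def2-TZVPD. Every electronic energy includes a correction from a small network trained on related steps at the potential's target DFT level. The zero is the reactant-side minimum, in gas-phase electronic energy; at the start of the path the molecules lie together as one complex.

For the whole step we write an energy change of -21.8 kcal/mol between the path's two minima, where the products stay together as one complex. How high is the climb? We write a 6.2 kcal/mol barrier. The blind guess of 11.0 kcal/mol for the barrier lies 4.8 kcal/mol over the calculated value. The start is one located arrangement of the partners, in one conformer, which need not be the lowest.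

Now the geometry, bond by bond. At the ring nitrogen we write C4-N2 at 1.47 Å at the reactant end, then C4-N2 at 1.52 Å in the transition structure. At the hydroxyl group we have an O3-H3 length of 1.02 Å at the path's start, then O3-H3 at 1.30 Å at the saddle. The Wiberg bond orders are those of GFN2-xTB. For the bonds that break we note a bond order of 0.84 for C4-N2 in the transition state and a bond order of 0.28 for O3-H3.

Then comes the new carbon-oxygen bond, with an O3-C4 distance of 2.01 Å at the transition state. The guess of 1.75 Å for O3-C4 is 0.26 Å shorter than the calculated value. Beside that length stand a bond order of 0.30 for O3-C4 and O3-C4 at 1.34 Å at the end of the path.

On the acetate's side we note an H3-O8 distance of 1.02 Å at the product end of the path. Beside it comes a bond order of 0.55 for H3-O8 in the transition state, with H3-O8 at 1.12 Å in the transition state. The forecast of 1.12 Å for H3-O8 is exactly the calculated value. The electronic energies include no zero-point energy, while a hydrogen moves in this step. A hydrogen bond that is not drawn joins the former H3 to N2 at the end. A hydrogen bond that is not drawn joins a hydrogen on nitrogen that stays on its atom to a carbonyl oxygen (one bond from C4) at the end. At the end of this path the pyridine has left the carbon; a shallow tetrahedral adduct on the way is not ruled out at the reference level.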